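What is each molecule in the step `O=[C:7]=[C:3](Cl)Cl.CC(C)(c1ccco1)[C:6]#[CH:1]>>CC(C)(c1ccco1)[C:6]1=[CH:1][C:3](Cl)(Cl)[C:7]1=O`, and which bonds between the labelled atoms differ from one side to the other?

In `O=[C:7]=[C:3](Cl)Cl`, C3 carries two chlorine atoms, and C7, doubly bonded to C3, carries the oxygen through a second double bond. In `CC(C)(c1ccco1)[C:6]#[CH:1]`, C1 carries one hydrogen, and C6 carries a carbon that bears two methyl groups and a furan ring, attached through the ring carbon next to the furan oxygen.

As drawn, from left to right, this step is a [2+2] cycloaddition of a ketene with an alkyne to a cyclobutenone.

The first molecule is dichloroketene and the second is a terminal alkyne. The right side holds a single molecule, `CC(C)(c1ccco1)[C:6]1=[CH:1][C:3](Cl)(Cl)[C:7]1=O`, and its new ring has four members: C1, C3, C7 and C6. The product contains every atom of both reactants.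

Two bonds form. C3-C1 joins the chlorine-bearing carbon of the ketene to the hydrogen-bearing carbon of the alkyne. C7-C6 joins the oxygen-bearing carbon of the ketene to the alkyne carbon with the side chain. C3-C7, a double bond in the ketene, drops to a single bond. C6-C1, a triple bond in the alkyne, is a double bond in the ring.

On the product side, the two chlorine atoms stand on a ring carbon with four single bonds. The oxygen stands on the ring ketone carbon, which lies between C3 and C6. The hydrogen and the side chain stand on the two carbons of the ring double bond.

Both levels are run on one set of geometries, from B3LYP-D3(BJ)/def2-SVP; by reaction energy is meant the difference between the separate, relaxed molecules of the two sides; the energies are electronic, in the gas phase. The reaction energy of this step is -59.3 kcal/mol at B3LYP-D3(BJ)/def2-SVP, -56.8 kcal/mol at ωB97M-V/def2-TZVP, a shift of +2.5 kcal/mol. Among the 108 steps counted for this class, the median shift is +2.4 kcal/mol and eight of ten fall between +0.3 kcal/mol and +3.7 kcal/mol; among those counted, this step lies inside that span. With a further step of this class in hand, add 2.4 kcal/mol to its reaction energy at B3LYP-D3(BJ)/def2-SVP to estimate the one at ωB97M-V/def2-TZVP; 2.1 kcal/mol is the margin, as far as that span reaches from the median; the margin is on the shift between the two levels alone, not on how accurate either level is; the margin, 2.1 kcal/mol, is more than half of the median's 2.4 kcal/mol: the rule tells which way the reaction energy shifts rather than by how much. Applied to this step, the rule turns -59.3 kcal/mol into -56.9 kcal/mol (plus 2.4 kcal/mol), where ωB97M-V/def2-TZVP gives -56.8 kcal/mol, 0.1 kcal/mol away, inside the margin; the rule aside, 2.5 kcal/mol separates the value at B3LYP-D3(BJ)/def2-SVP from the value at ωB97M-V/def2-TZVP.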